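Here is the step, colleague: `Cc1cc([CH:6]=[O:7])c(C)c(-c2ccccc2)c1-c1ccccc1.[IrH+:4]1<-2<-3<-4<-5(<-[NH:5](C)CC[O:1]1)<-[c]1([c]2(C)[c-]5([c]3(C)[c]41C)C)C>>Cc1cc([CH2:6][OH:7])c(C)c(-c2ccccc2)c1-c1ccccc1.[Ir+:4]<-1<-2<-3<-45(<-[c]6([c]4([c]3(C)[c-]1(C)[c]26C)C)C)[O:1]CC[N:5]5C`. Walk it from the biaryl end. Two phenyl groups sit on neighbouring carbons of a benzene ring, and that ring also carries two methyl groups and the aldehyde. The ring carbon holding the aldehyde has a methyl-bearing carbon on one side and a carbon with only hydrogen on the other. Out on that aldehyde is C6, bonded to O7. The second partner is built around Ir4, which holds the hydride H4 and the nitrogen N5. That nitrogen carries H5 and a methyl group, and a two-carbon chain runs from it to O1. O1 is bonded to Ir4, which completes a five-membered ring through the metal. Both geometries and energies come from a neural network potential, OrbMol v2. The ligands on Ir4 at the start include pentamethylcyclopentadienyl and an amino alkoxide. As drawn, the step is a transfer of two hydrogens, one from iridium and one from nitrogen, to a carbonyl group. The charges drawn on the metal and on its ring cancel, and the complex is neutral. At the start and at the end the two drawn molecules make up one complex. As the drawing has it, C6-H4 and O7-H5 form, and Ir4-H4 and N5-H5 break.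

The forecaster was given the structures, the type of step, the method and a remark on the start, and no number. The forecaster took the metal to be saturated and reasoned that O1, a strong donor, pushed density onto iridium and left H4 quite hydridic. The aldehyde looked like a good acceptor, with C6 flanked by a methyl group on only one side and the biaryl part far enough away for hindrance to seem moderate, though the methylated ring on the metal still had to cost something. The forecaster pictured a concerted, asynchronous outer-sphere transfer, with H4 reaching C6 first and O7 taking H5 from N5 late, helped by a hydrogen bond already present at the start. A bound starting complex meant the barrier counted from a stabilised state, and the forecaster judged it modest. The product was read as an unsaturated metal amido, supported by donation from nitrogen and oxygen, and forming that centre seemed to consume most of the gain from reducing the aldehyde, leaving the step slightly downhill. With a strongly hydridic donor meeting a reactive acceptor, the forecaster expected a fairly early saddle point, with the new link from H4 to C6 still long and Ir4-H4 only modestly stretched.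

OrbMol v2 approximates ωB97M-V/def2-TZVPD; a small network taught at this level on like steps corrected its electronic energies. Now for the calculation, with the energies first. Gas-phase electronic energy is meant, measured from the starting form. The path climbs to a saddle point 17.3 kcal/mol above the start. The barrier is counted from a single conformer and arrangement of the partners, and a lower one may exist. The step ends 2.3 kcal/mol above its start. The profile then gives 15.0 kcal/mol for the reverse step. The electronic energies hold no zero-point energy. The forecast of 9.0 kcal/mol for the barrier lay 8.3 kcal/mol too low. The guess for end minus start, -2.0 kcal/mol, proved 4.3 kcal/mol too low.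

Turn next to the hydride. In the first minimum Ir4-H4 is 1.61 Å, at the saddle point 1.92 Å. The guess of 1.72 Å for Ir4-H4 at the saddle point proved 0.20 Å too short. C6-H4 is 1.21 Å at the saddle point and 1.10 Å in the second minimum. For C6-H4 in the transition structure the guess came to 1.60 Å, 0.39 Å too long. The hydride still bridges metal and carbon at the saddle point, nearer to carbon, while the proton is on the move. The proton comes next. N5-H5 is 1.02 Å in the first minimum and 1.18 Å in the transition state. In the second minimum O7-H5 reads 0.97 Å. The saddle-point length of O7-H5 is left out, as the method fixes it less well. The frame around these hydrogens moves as well. O7-C6 is 1.21 Å in the first minimum, 1.33 Å at the transition state and 1.41 Å in the second minimum. Ir4-N5 passes from 2.16 Å through 2.10 Å in the transition structure to 1.97 Å. Ir4-O1 is 2.06 Å in the first minimum, 2.01 Å in the transition structure and 1.97 Å in the second minimum. Two angles complete the picture: the angle N5-H5-O7 is 170° in the transition state, and the angle Ir4-H4-C6 is 154° in the transition structure. Only this one step of the cycle was computed.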